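`FC(F)(F)[C:3]#[N+:6][O-:4].C/[CH:1]=[N:7]/C`

Which number do I quote when somebody asks me for the barrier of this step?

The bonds to make are C3-N7 and O4-C1, in the step `FC(F)(F)[C:3]#[N+:6][O-:4].C/[CH:1]=[N:7]/C>>C[C@@H:1]1[O:4][N:6]=[C:3](C(F)(F)F)[N:7]1C`. The drawing shows no bond that breaks outright. C3-N6 is drawn triple on the left and double on the right, and N7-C1 drops to a single bond. The two new bonds join the two molecules, so C1, O4, N6, C3 and N7 end up in a ring of five atoms, with the trifluoromethyl group on C3 and a methyl group on each of C1 and N7. The step drawn here, read from left to right, is a 1,3-dipolar cycloaddition of a nitrile oxide to an imine.

Between the two ends of this path stands one saddle point, and your question is really about how we describe its height. So let us ask it in parts. Which kind of energy do we mean? From which starting point do we count? How far apart do the answers lie?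

We need a convention to begin with: unless something else is named, an energy here is an electronic energy at ωB97M-V/def2-TZVP on geometries from B3LYP-D3(BJ)/def2-SVP in the gas phase, and a barrier is counted from the separated molecules. On that footing the calculation gives a 7.0 kcal/mol barrier in electronic energy above the separated molecules at ωB97M-V/def2-TZVP//B3LYP-D3(BJ)/def2-SVP in the gas phase.

Now walk along the kinds of energy, one at a time. The next entry is a 7.8 kcal/mol barrier in electronic energy with zero-point energy above the separated molecules at ωB97M-V/def2-TZVP//B3LYP-D3(BJ)/def2-SVP in the gas phase. Thermal terms then bring us to a 7.4 kcal/mol barrier in enthalpy above the separated molecules at ωB97M-V/def2-TZVP//B3LYP-D3(BJ)/def2-SVP in the gas phase.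

The activation quantity that enters the rate of a step is the reversible work, at fixed temperature and pressure, of carrying the starting state up to the saddle point. For this step we arrive at a 20.7 kcal/mol barrier in free energy (harmonic, 1 atm) above the separated molecules at ωB97M-V/def2-TZVP//B3LYP-D3(BJ)/def2-SVP in the gas phase. The treatment of the low modes comes next, with a 20.8 kcal/mol barrier in free energy (low modes after Grimme, 1 atm) above the separated molecules at ωB97M-V/def2-TZVP//B3LYP-D3(BJ)/def2-SVP in the gas phase. The standard state is the remaining choice, and here the harmonic treatment stands at an 18.8 kcal/mol barrier in free energy (harmonic, 1 M) above the separated molecules at ωB97M-V/def2-TZVP//B3LYP-D3(BJ)/def2-SVP in the gas phase. With both choices made, the saddle point lies at an 18.9 kcal/mol barrier in free energy (low modes after Grimme, 1 M) above the separated molecules at ωB97M-V/def2-TZVP//B3LYP-D3(BJ)/def2-SVP in the gas phase. Going from electronic energy to free energy (low modes after Grimme, 1 M) at B3LYP-D3(BJ)/def2-SVP in the gas phase raises the barrier, counted from the separated molecules, by 11.9 kcal/mol.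

Now for the starting point. Two partners offer two zeros: the separated molecules, or the complex that they form. Counted from the complex of the two partners the barrier in electronic energy at B3LYP-D3(BJ)/def2-SVP in the gas phase is 8.0 kcal/mol higher than counted from the separated molecules. Keep basis-set superposition in mind: with a double-zeta basis, partners that sit close use each other's basis functions, so the complex and the saddle point both come out a few kcal/mol too low relative to the separated molecules.

What do the barriers look like from that second zero? The complex places the saddle point at a 12.4 kcal/mol barrier in electronic energy above the complex of the two partners at ωB97M-V/def2-TZVP//B3LYP-D3(BJ)/def2-SVP in the gas phase. Its free-energy counterpart is a 13.6 kcal/mol barrier in free energy (low modes after Grimme, 1 M) above the complex of the two partners at ωB97M-V/def2-TZVP//B3LYP-D3(BJ)/def2-SVP in the gas phase.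

So where does the step lead? The ring closure carries a reaction energy in electronic energy between the minima at the two ends of the path at B3LYP-D3(BJ)/def2-SVP in the gas phase that comes to -37.6 kcal/mol. It also carries a reaction energy in electronic energy between the minima at the two ends of the path at ωB97M-V/def2-TZVP//B3LYP-D3(BJ)/def2-SVP in the gas phase that comes to -45.6 kcal/mol.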